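On seeing `C[B:3](C)[CH2:8]/[CH:5]=[CH:4]\c1ccccc1>>C[B:3](C)[C@H:4](c1ccccc1)[CH:5]=[CH2:8]`, the forecaster pictured boron bridging both ends of the allyl fragment at once. As drawn, from left to right, this step is a 1,3-borotropic shift of an allylboron compound. The drawing itself settles the connectivity. In the reactant B3 carries two methyl groups and is bonded to the methylene carbon C8. C8 is joined to C5, and C5 is double-bonded to C4, which bears the phenyl ring. In the product B3 is bonded to C4, and C4 also carries the phenyl ring and a vinyl group built from C5 and C8. C4 thereby holds four different groups, counting its hydrogen. The three carbons C8, C5 and C4 make up the allyl chain, and B3 stands at the C8 end in the reactant and at the C4 end in the product. The two methyl groups stay on B3 on both sides of the arrow. B3-C4 forms and B3-C8 breaks in the same step. C5-C4 drops to a single bond, and C8-C5 rises to a double bond.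

The forecaster reasoned that the empty orbital on boron would lower the cost of this bridging arrangement. It pictured a transition state with boron above the allyl unit and two long partial bonds to carbon. The forecaster judged that the reactant would gain from conjugation between the phenyl ring and the C5-C4 double bond. The forecaster thought that the product would lose this conjugation and would place boron on a secondary carbon instead of a primary one. It concluded that the step should be uphill. The forecaster argued that an uphill step should have its transition state displaced toward the product, and that the transition state would be late. It expected B3-C4 to be somewhat shorter than B3-C8, and it expected both to stay long. The forecaster reasoned that the phenyl ring at C4 would delocalize the partial positive charge developing at that carbon, and that this would help to keep the barrier in check. The forecaster concluded with a figure for the barrier and a figure for each of the two lengths.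

The energy comes first. Unless something else is named, an energy here is an electronic energy at ωB97M-V/def2-TZVP on geometries from B3LYP-D3(BJ)/def2-SVP in the gas phase, and a barrier is counted from the reactant at its lowest located minimum. Along the way from `CB(C)C/C=C\c1ccccc1` to `C=C[C@H](B(C)C)c1ccccc1`, the path runs in one stage. For the overall change the calculation returns a reaction energy in electronic energy between the separate, relaxed molecules of the two sides at ωB97M-V/def2-TZVP//B3LYP-D3(BJ)/def2-SVP in the gas phase that comes to 3.0 kcal/mol. The climb to the transition state comes out as a 13.9 kcal/mol barrier in electronic energy above the reactant at its lowest located minimum at ωB97M-V/def2-TZVP//B3LYP-D3(BJ)/def2-SVP in the gas phase. The blind forecast of 18.0 kcal/mol for the barrier in electronic energy above the reactant at its lowest located minimum at ωB97M-V/def2-TZVP//B3LYP-D3(BJ)/def2-SVP in the gas phase came out 4.1 kcal/mol too high.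

Geometry comes next, beginning with the bond that boron leaves. The path opens with B3-C8 measuring 1.59 Å at the reactant end of the path. The optimised saddle point has B3-C8 measuring 1.88 Å at the transition state. The forecast of 2.32 Å for B3-C8 came out 0.44 Å too long. On the side of C4, the path closes with B3-C4 measuring 1.60 Å at the product end of the path. In the computed saddle point one finds B3-C4 measuring 1.83 Å at the transition state. The forecast of 2.18 Å for B3-C4 came out 0.35 Å too long.

How far have the bonds themselves changed at this point? By bond order is meant the Wiberg bond order in the IAO basis, by charge the IAO charge, at B3LYP-D3(BJ)/def2-SVP. The two bonds to boron stand at a B3-C4 bond order of 0.58 at the transition state and a B3-C8 bond order of 0.53. The allyl chain shows a C8-C5 bond order of 1.32 and a C5-C4 bond order of 1.21. On boron itself, the calculation sets a charge of 0.35 e on B3 at the reactant end of the path beside a charge of 0.20 e on B3 at the transition state. For C8 the corresponding pair is a charge of -0.38 e on C8 at the reactant end of the path and a charge of -0.30 e on C8 at the transition state. In terms of progress, B3-C4 has made 60% of its change in bond order, and B3-C8 has made 47% of its change in bond order. The two forming and breaking bonds have made 54% of their change in bond order on average. The blind forecast that the transition state would be late does not hold: the transition state is central.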